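Let us put the step on the board: `C1CC1[C:7]#[N+:8][CH2-:9].C[N:6]=[CH2:5]>>C[N:6]1[CH2:9][N:8]=[C:7](C2CC2)[CH2:5]1`. We start with what sits on the reacting atoms. C7 carries a cyclopropyl group, and N8, the positively charged nitrogen, stands between C7 and C9. C9 is a methylene end with the formal negative charge. In the partner, C5 is a methylene carbon double-bonded to N6, and N6 carries a methyl group. Reading across to the right-hand side, we see that C7-C5 forms, C9-N6 forms, C7-N8 drops from a triple to a double bond, and C5-N6 drops to a single bond. The product as drawn holds a five-membered ring, with the cyclopropyl group still on C7 and the methyl group still on N6.

The step drawn here, read from left to right, is a 1,3-dipolar cycloaddition of a nitrile ylide to an imine.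

The saddle point and the minima on both sides are optimised at B3LYP-D3(BJ)/def2-SVP, and every other level here is a single point on those structures. So we have three questions on the board. How high is the barrier at the level of the optimisation? What do the other levels give? And how far does each value lie from that reference?

Unless something else is named, barriers are counted from the separated molecules and given in electronic energy, in the gas phase, at B3LYP-D3(BJ)/def2-SVP. The calculation gives the step a barrier of 3.6 kcal/mol at B3LYP-D3(BJ)/def2-SVP in the gas phase, in electronic energy, above the separated molecules. Now we take the other levels, beginning with a second basis set under the same functional. That single point brings a barrier of 2.2 kcal/mol at B3LYP-D3(BJ)/6-31G(d)//B3LYP-D3(BJ)/def2-SVP in the gas phase, in electronic energy, above the separated molecules. Next we return to the first basis set and take a second functional, and the calculation arrives at a barrier of 2.8 kcal/mol at PBE0-D3(BJ)/def2-SVP//B3LYP-D3(BJ)/def2-SVP in the gas phase, in electronic energy, above the separated molecules. A third functional on that basis set gives us a barrier of 5.7 kcal/mol at ωB97X-D/def2-SVP//B3LYP-D3(BJ)/def2-SVP in the gas phase, in electronic energy, above the separated molecules.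

Now the reaction energies, in the same sequence. For the two sides of the step we write down a reaction energy of -63.2 kcal/mol at B3LYP-D3(BJ)/def2-SVP in the gas phase, in electronic energy, between the separate, relaxed molecules of the two sides. The second basis set comes to a reaction energy of -64.5 kcal/mol at B3LYP-D3(BJ)/6-31G(d)//B3LYP-D3(BJ)/def2-SVP in the gas phase, in electronic energy, between the separate, relaxed molecules of the two sides. The second functional brings a reaction energy of -73.5 kcal/mol at PBE0-D3(BJ)/def2-SVP//B3LYP-D3(BJ)/def2-SVP in the gas phase, in electronic energy, between the separate, relaxed molecules of the two sides. The third functional stands at a reaction energy of -72.3 kcal/mol at ωB97X-D/def2-SVP//B3LYP-D3(BJ)/def2-SVP in the gas phase, in electronic energy, between the separate, relaxed molecules of the two sides.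

That leaves the last question, the distance of each barrier from the reference, and we keep the sequence of the levels. Taking the basis set first, with B3LYP-D3(BJ)/def2-SVP as the reference, B3LYP-D3(BJ)/6-31G(d)//B3LYP-D3(BJ)/def2-SVP gives a barrier, counted from the separated molecules, that is 1.4 kcal/mol lower, in electronic energy in the gas phase. Turning to the second functional, with B3LYP-D3(BJ)/def2-SVP as the reference, PBE0-D3(BJ)/def2-SVP//B3LYP-D3(BJ)/def2-SVP moves the barrier, counted from the separated molecules, by no more than 0.8 kcal/mol, in electronic energy in the gas phase: the two values count as about the same. And for the third functional, with B3LYP-D3(BJ)/def2-SVP as the reference, ωB97X-D/def2-SVP//B3LYP-D3(BJ)/def2-SVP gives a barrier, counted from the separated molecules, that is 2.1 kcal/mol higher, in electronic energy in the gas phase.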